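`C1C[C:9]([CH-:6][N+:3](C2CC2)=[CH2:7])=[C:2]([CH3:8])C1`

Two bonds change as drawn: H8-C7 forms and H8-C8 breaks, in `C1C[C:9]([CH-:6][N+:3](C2CC2)=[CH2:7])=[C:2]([CH3:8])C1>>C1C/[C:9](=[CH:6]/[N:3](C2CC2)[CH3:7])[C:2](=[CH2:8])C1`. As drawn, from left to right, this step is a [1,6] shift of hydrogen from a methyl group, cis to the dipole on the far carbon of the vinyl group, to the methylene end of a vinyl azomethine ylide, giving an N-methyl-1-aminodiene. I read the drawing atom by atom. C8 is a methyl carbon, and it carries H8. It sits on C2. The carbocycle in the reactant has five ring atoms, and it is there on both sides of the arrow. C2 and C9 are neighbours in that ring, joined by a double bond. C9 carries C6, and C6 holds the formal negative charge. C6 is joined to N3, which holds the formal positive charge. N3 also bears a cyclopropyl group and is double-bonded to the methylene carbon C7. So H8 has to go from C8 to C7, across the chain C8, C2, C9, C6, N3, C7. The hydrogen does not move alone in the drawing. C8-C2 rises to a double bond. C9-C6 rises to a double bond. C2-C9 drops to a single bond. N3-C7 drops to a single bond. C7 becomes the methyl group on N3, and the two formal charges are gone from the drawn product. C8-C2 and C9-C6 are its two double bonds, linked through C2-C9.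

I want numbers now, and they need a convention. Unless the sentence names something else, read every energy as electronic energy at B3LYP-D3(BJ)/def2-SVP in the gas phase and every barrier as measured from the minimum at the reactant end of the path. The bond orders are of Wiberg's kind, in the IAO basis.

Where does the transition state lie? 37% of the stretch of the path in which the bonds change lies before the transition state. How far have the bond changes come there? Judged by how far the bond changes have come at the transition state, 36% on average (under 40% early, over 60% late), the transition state is early; the per cent of the stretch says where it lies on the way, which is another measure. I look at H8, between C8 and C7. 37% of the way along the stretch of the path in which the bonds change, the electronic energy at B3LYP-D3(BJ)/def2-SVP in the gas phase lies 4.8 kcal/mol above the minimum at the reactant end of the path; H8-C7 measures 1.51 Å (bond order 0.36), H8-C8 measures 1.29 Å (0.57). H8-C8 and H8-C7 are about equally far along at the transition state. Along the path the bonds change in one stage.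

How high is the climb to that point? The calculation finds a barrier that comes to 4.8 kcal/mol above the minimum at the reactant end of the path, in electronic energy at B3LYP-D3(BJ)/def2-SVP in the gas phase. Beside it stands a barrier that comes to 7.7 kcal/mol above the minimum at the reactant end of the path, in electronic energy at ωB97M-V/def2-TZVP//B3LYP-D3(BJ)/def2-SVP in the gas phase.

Now I turn to C7, holding H8. 95% of the way along the stretch of the path in which the bonds change, the electronic energy at B3LYP-D3(BJ)/def2-SVP in the gas phase lies 17.4 kcal/mol below the minimum at the reactant end of the path; H8-C7 measures 1.10 Å (bond order 0.90), H8-C8 measures 2.06 Å (0.04). At 95% of that stretch the path is not yet at its end: the energy there lies 4.3 kcal/mol above the minimum at the product end of the path. The step comes with a reaction energy of -21.7 kcal/mol between the minima at the two ends of the path, in electronic energy at B3LYP-D3(BJ)/def2-SVP in the gas phase.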